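Student: In `C/[C:1](=[CH:3]/N)[CH2:7][CH:8]=O>>C[C:1]([C@@H:3](N)[CH:8]=O)=[CH2:7]`, how does the formyl carbon get from one end of the three-carbon unit to the other, and how high is the climb?

Let us start with what the drawing shows. In the reactant `C/[C:1](=[CH:3]/N)[CH2:7][CH:8]=O`, C1 carries a methyl group and is doubly bonded to C3. C3 carries an amino group and one hydrogen. On the other side of C1 sits the methylene carbon C7, and C7 is bonded to C8, the carbon of an aldehyde group. In the product `C[C:1]([C@@H:3](N)[CH:8]=O)=[CH2:7]`, C8 is attached to C3, and C7 is a terminal methylene end. The list of changes is short. C8-C3 forms. C7-C8 breaks. C7-C1 rises to a double bond, and C1-C3 drops to a single bond. The reacting atoms C1, C3, C8 and C7 make up a ring of four atoms at the transition state.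

A forecaster who saw only these structures made four guesses. The forecaster mistakenly reasoned that the nitrogen lone pair would make C3 the nucleophilic end, which in this enamine is C1, and it took C8 to be the electrophilic partner. It reasoned that the new contact should therefore develop while the old bond was still intact, much like an addition to the aldehyde carbon with the methylene end expelled afterwards. Because making was expected to come ahead of breaking, the forecaster thought the path should show two stages. The forecaster argued that bridging a four-membered arrangement should be costly, and that the assumed polarisation would ease this cost but should leave a demanding barrier. The forecaster judged the step to be roughly thermoneutral, so it expected a transition state near the middle of the path.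

Now we walk along the computed path. Two conventions come beforehand: unless something else is named, an energy here is an electronic energy at B3LYP-D3(BJ)/def2-SVP in the gas phase, and a barrier is counted from the minimum at the reactant end of the path, and charges are IAO charges and bond orders are Wiberg bond orders in the IAO basis.

Look at the two bonds to C8 near the start of the stretch, and at the energy there. 4% into the stretch of the path in which the bonds change, the electronic energy at B3LYP-D3(BJ)/def2-SVP in the gas phase stands at 20.2 kcal/mol above the minimum at the reactant end of the path; C8-C3 is 2.48 Å long (bond order 0.07), C7-C8 is 1.60 Å long (0.92).

The next thing to watch is the place where C8 is held by both C3 and C7, at the top of the profile. 49% into that stretch the energy stands at 62.1 kcal/mol; C8-C3 is 2.11 Å long (bond order 0.35), C7-C8 is 2.16 Å long (0.39).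

Where on the path is the saddle point? The transition state comes at 49% of the stretch of the path in which the bonds change. On its position, the blind forecast that the transition state would be central holds: judged by how far the bond changes have come, the transition state is central.

Which of the two bonds to C8 is the further changed there? C7-C8 is further along than C8-C3 at the transition state. The halfway marks tell the same thing bond by bond: C7-C8 is half changed at 41% of the stretch of the path in which the bonds change, and C8-C3 is half changed at 59% of that stretch. Now the sequence. The blind forecast that C8-C3 would change before C7-C8 along the path does not hold: along the path C8-C3 lags behind C7-C8.

How many stages does the path have? The forecast that the path would run in two stages does not hold: the path has a single stage.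

That leaves the height of the climb. The path's own level yields a barrier in electronic energy above the minimum at the reactant end of the path at B3LYP-D3(BJ)/def2-SVP in the gas phase that comes to 62.1 kcal/mol. A second energy evaluation on the same geometries returns a barrier in electronic energy above the minimum at the reactant end of the path at ωB97M-V/def2-TZVP//B3LYP-D3(BJ)/def2-SVP in the gas phase that comes to 62.7 kcal/mol. As for the height, the blind forecast of 38.0 kcal/mol for the barrier in electronic energy above the minimum at the reactant end of the path at B3LYP-D3(BJ)/def2-SVP in the gas phase lies 24.1 kcal/mol under the calculated value.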